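Take the reaction as drawn, `CC(C)(C)[S@:4](=[O:3])[S:2][CH2:7]C#N>>CC(C)(C)[S:4][OH:3].N#C[CH:7]=[S:2]`, and start with the groups: a tert-butyl group sits on S4, and a cyano group sits on C7. As drawn, from left to right, this step is a syn elimination of a thiosulfinate over five centres, giving a thiocarbonyl compound and a sulfenic acid. On the left you have one molecule, the thiosulfinate `CC(C)(C)[S@:4](=[O:3])[S:2][CH2:7]C#N`, in which S4 holds O3 by a double bond and is joined to S2, and S2 is bonded to C7. C7 bears two hydrogens, and H7 is one of them. On the right you have two molecules, the sulfenic acid `CC(C)(C)[S:4][OH:3]` and the thiocarbonyl compound `N#C[CH:7]=[S:2]`. Which bonds are gone? H7-C7 breaks and S2-S4 breaks, so the two sulfur atoms end up in separate molecules. Which bond is new? H7-O3 forms, and O3 becomes the hydroxyl oxygen of the sulfenic acid. And what of the atoms that stay bonded to each other? S4-O3 drops to a single bond, and C7-S2 rises to a double bond. Now look at S4 itself: you see a stereocentre marked there on the left, and on the right that sulfur has two single bonds and carries no stereo mark. The class is one in which one molecule becomes two; geometries, harmonic frequencies and energies are all computed at B3LYP-D3(BJ)/def2-SVP in the gas phase; both reaction energies are differences between the separate, relaxed molecules of the two sides, product side less reactant side. The correction of this step is -2.1 kcal/mol: its reaction energy is 22.9 kcal/mol in electronic energy and 20.8 kcal/mol with zero-point energy. Every vibration keeps some energy even at absolute zero, its zero-point energy, and the correction is the change of that energy; where one molecule splits, some of its vibrations turn into translation and rotation of the two parts, which takes from the product side's zero-point energy. For the 8,900 computed steps of whatever class in which one molecule becomes two, the largest with 27 non-hydrogen atoms, the median of the corrections is -3.7 kcal/mol and four in five fall between -5.0 kcal/mol and -2.4 kcal/mol; a step of an unknown class can go by the rule by the count of molecules: take 3.7 kcal/mol off its electronic reaction energy, with a margin of 1.3 kcal/mol. Within the class, over 96 counted steps, the correction has its median at -2.4 kcal/mol; -2.8 kcal/mol to -1.8 kcal/mol holds four of five; this step lies inside that range. The class's own rule puts the reaction energy with zero-point energy of a further step of the class at its electronic reaction energy less 2.4 kcal/mol, margin 0.6 kcal/mol, and at least four in five of the counted corrections lie that near the median; the margins told here describe the correction's spread, not the reaction energy's accuracy. On this step the rule by the count of molecules gives 19.2 kcal/mol against 20.8 kcal/mol computed: 1.6 kcal/mol apart, outside the count's margin of 1.3 kcal/mol. The class's rule, worked likewise: 22.9 kcal/mol less 2.4 kcal/mol gives 20.5 kcal/mol, and that lies 0.3 kcal/mol from the computed 20.8 kcal/mol, inside the class's margin of 0.6 kcal/mol; here the class's rule comes nearer.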